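A dipole meets an alkyne: the forecaster thought at once of a cycloaddition that would close both new bonds in one go. I want to retrace that reasoning, and then check it item by item.

The structures come before anything else. Here partner A is `[CH2-:1]/[N+:6](C)=[CH:4]\C#N`, which bears C1, C4 and N6, and partner B is `[CH:8]#[C:2]C(C)=O`, which bears C2 and C8. In partner A the positively charged N6 sits between a methylene end, C1, and a carbon, C4, that carries the cyano group. In partner B the triple bond runs from C2, which carries the acetyl group, to the terminal C8. The product is `CC(=O)[C:2]1=[CH:8][C@H:4](C#N)[N:6](C)[CH2:1]1`, a five-membered ring. C4-C8 forms. C1-C2 forms. That much I can read off the drawing.

Now the forecaster's chain of thought. The forecaster reasoned that the acetyl group would make C8 the electrophilic end of the alkyne. It reasoned that C1 should be the nucleophilic end of the ylide, because the cyano group would pull charge away from C4. In this orientation C1 goes to C2, so the forecaster judged that the best pairing of ends would be left unused. The barrier was expected to suffer somewhat from that. Still, the forecaster thought that a reactive ylide and an activated alkyne should keep the climb in an ordinary range. On geometry, the forecaster argued that the open methylene end would get close to C2, and that the anionic character at C1 should push that contact along. It reasoned that C4 would be less eager, so C4-C8 was expected to be the longer of the two contacts. With both distances still long and the alkyne hardly bent, the forecaster concluded that the saddle point should come early on the path.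

That is the forecast. I turn to the optimised saddle point and take the bonds one at a time.

I start at the cyano-bearing end, where the geometry has C4-C8 at 2.29 Å at the transition state. On this distance, the forecast of 2.40 Å for C4-C8 was 0.11 Å too long, which counts as a hit.

Next the methylene end. The same structure shows C1-C2 at 2.53 Å. The forecast of 2.25 Å for C1-C2 was 0.28 Å too short. The guess that C4-C8 would be the longer contact does not hold: it is the shorter.

Lengths are one gauge; I also want bond orders. A convention is needed: bond orders are Wiberg bond orders in the IAO basis and charges are IAO charges, at B3LYP-D3(BJ)/def2-SVP. By that gauge, C4-C8 stands at 26% of its change in bond order at the transition state, and C1-C2 stands at 17% of its change in bond order. And on average the two forming bonds stand at 22% of their change in bond order. Where does that put the saddle point on the path? The blind forecast that the transition state would be early holds: the transition state is early.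

Only the energy is left. I fix the convention once: unless something else is named, an energy here is an electronic energy at M06-2X/def2-TZVP on geometries from B3LYP-D3(BJ)/def2-SVP in the gas phase, and a barrier is counted from the separated molecules. The step comes out with a barrier of -1.9 kcal/mol in electronic energy above the separated molecules at M06-2X/def2-TZVP//B3LYP-D3(BJ)/def2-SVP in the gas phase. For the height of the climb, the blind forecast of 12.0 kcal/mol for the barrier in electronic energy above the separated molecules at M06-2X/def2-TZVP//B3LYP-D3(BJ)/def2-SVP in the gas phase was 13.9 kcal/mol too high.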